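`C/[N+:7]([CH2-:6])=[CH:2]\C#N.C[CH:3]=[CH2:9]`

What does it do to this cycloaddition when the methyl group on C3 becomes a pentafluoroethyl group?

Start with what is drawn. The ylide `[CH2-:6]/[N+:7](C)=[CH:2]/C#N` has a cyano group on C2, a methyl group on N7 and only hydrogens on the methylene end C6. Its partner is `[CH2:9]=[CH:3]C` in the methyl member and `[CH2:9]=[CH:3]C(F)(F)C(F)(F)F` in the pentafluoroethyl member. In both alkenes C9 is a bare methylene end, and C3 carries the group that varies. Two bonds form, C2-C3 and C6-C9, so the group sits directly on an atom that gains a bond.

From these structures the forecaster reasoned that the ylide would act as the electron-rich and nucleophilic partner. A barrier of that kind should fall as the alkene is made poorer in electrons. The forecaster expected the methyl group to leave the alkene a sluggish partner. The forecaster argued that the pentafluoroethyl group would pull density out of the double bond and lower its empty orbital. The forecaster expected the pentafluoroethyl member to have the lower barrier and guessed a size for the gap between the two.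

Unless something else is named, an energy here is an electronic energy at ωB97M-V/def2-TZVP on geometries from B3LYP-D3(BJ)/def2-SVP in the gas phase, and a barrier is counted from the separated molecules. On the direction of the effect, the blind forecast that the pentafluoroethyl member would have the lower barrier holds: the barrier in electronic energy above the separated molecules at ωB97M-V/def2-TZVP//B3LYP-D3(BJ)/def2-SVP in the gas phase for the methyl member, 2.5 kcal/mol, is higher than that for the pentafluoroethyl member, -2.6 kcal/mol. As for the size of the gap, the blind forecast of 3.0 kcal/mol for the gap by which the pentafluoroethyl member would lie below the other, both barriers taken in electronic energy above the separated molecules at ωB97M-V/def2-TZVP//B3LYP-D3(BJ)/def2-SVP in the gas phase, came out 2.1 kcal/mol too small. In the calculation, the barrier in electronic energy above the separated molecules at ωB97M-V/def2-TZVP//B3LYP-D3(BJ)/def2-SVP in the gas phase of the pentafluoroethyl member lies 5.1 kcal/mol below that of the methyl member. Beside that stands a second pair of barriers: the barrier in electronic energy above the separated molecules at B3LYP-D3(BJ)/def2-SVP in the gas phase for the pentafluoroethyl member, -6.7 kcal/mol, is lower than that for the methyl member, -0.5 kcal/mol.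

Now look at the two transition states. The group stands on C3, and the bond to ask about next is C2-C3. In the optimised structures, C2-C3 at the transition state of the methyl member, 2.49 Å, is shorter than that bond at the transition state of the pentafluoroethyl member, 2.56 Å. The bond orders are of Wiberg's kind, in the IAO basis, at B3LYP-D3(BJ)/def2-SVP. By that count, the share of its change in bond order that C2-C3 has made at the transition state of the pentafluoroethyl member, 15%, is smaller than that at the transition state of the methyl member, 25%.

The other new bond joins the two methylene ends: C6-C9. C6-C9 at the transition state of the pentafluoroethyl member, 2.39 Å, is longer than that bond at the transition state of the methyl member, 2.34 Å. On the same count, the share of its change in bond order that C6-C9 has made at the transition state of the pentafluoroethyl member, 21%, is smaller than that at the transition state of the methyl member, 30%.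

Within one member the two distances can be set against each other as well. C6-C9 at the transition state of the methyl member, 2.34 Å, is shorter than C2-C3, 2.49 Å. C2-C3 at the transition state of the pentafluoroethyl member, 2.56 Å, is longer than C6-C9, 2.39 Å.

Where on the path do these structures stand? The transition state is early in both members. And where does the step end? At the end of the step, the reaction energy in electronic energy between the separate, relaxed molecules of the two sides at ωB97M-V/def2-TZVP//B3LYP-D3(BJ)/def2-SVP in the gas phase for the methyl member, -65.2 kcal/mol, and that for the pentafluoroethyl member, -65.7 kcal/mol, are about the same.

One comparison remains. How does the C2-C3 distance at the transition state go with the barrier?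

In this pair the lower barrier in electronic energy above the separated molecules at ωB97M-V/def2-TZVP//B3LYP-D3(BJ)/def2-SVP in the gas phase goes with the longer C2-C3 distance at the transition state.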